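Two bonds have to be made in `C[C:2](C)=[N+:7]=[N-:8].C1CC[C:3](=[S:9])CC1>>C[C:2]1(C)[N:7]=[N:8][C:3]2(CCCCC2)[S:9]1`: C2-S9 and N8-C3. Nothing is drawn as breaking outright: C2-N7 drops to a single bond, and S9-C3 drops to a single bond. Each of these two is drawn double on the left of the arrow and single on the right. The step drawn here, read from left to right, is a 1,3-dipolar cycloaddition of a diazo compound to a thiocarbonyl group.

Take the partners one at a time. In `C[C:2](C)=[N+:7]=[N-:8]` the chain of C2, N7 and N8 carries a formal plus charge on N7 and a formal minus charge on N8, and C2 bears two methyl groups. In `C1CC[C:3](=[S:9])CC1` C3 is a member of a six-membered ring of carbon atoms and holds S9 by a double bond. C2 and N8 are the two ends of the chain, so the chain can close onto the pair C3 and S9, with C2 joining S9 and N8 joining C3. In `C[C:2]1(C)[N:7]=[N:8][C:3]2(CCCCC2)[S:9]1` both formal charges are gone, and a ring of five atoms runs through C2, N7, N8, C3 and S9. C3 now belongs to two rings, and C2 still bears its two methyl groups. N7-N8 is drawn double on both sides of the arrow.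

To follow the path from the reactant end, energies and bond orders need a common footing. Unless something else is named, an energy here is an electronic energy at B3LYP-D3(BJ)/def2-SVP in the gas phase, and a barrier is counted from the complex of the two partners. By bond order is meant the Wiberg bond order in the IAO basis. The distances to read are those between C2 and S9 and between N8 and C3, the two pairs of atoms that become bonded. 26% into the stretch of the path in which the bonds change, the electronic energy at B3LYP-D3(BJ)/def2-SVP in the gas phase stands at 3.6 kcal/mol above the complex of the two partners; C2-S9 is 2.68 Å long (bond order 0.15), N8-C3 is 2.39 Å long (0.18).

Where along this stretch does the transition state lie? The transition state lies at 38% of the stretch of the path in which the bonds change.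

How high does the step climb to reach it? The calculation gives a barrier in electronic energy above the complex of the two partners at B3LYP-D3(BJ)/def2-SVP in the gas phase that comes to 4.3 kcal/mol. Beside it stands a barrier in electronic energy above the complex of the two partners at ωB97M-V/def2-TZVP//B3LYP-D3(BJ)/def2-SVP in the gas phase that comes to 5.1 kcal/mol.

How far have the new bonds come at the transition state? The two forming bonds have made 26% of their change in bond order at the transition state, on average: by that measure (under 40% early, over 60% late) it is early; where it lies on the way, in per cent of the stretch, is another measure.

Is one of the two in front there, N8-C3 or C2-S9? N8-C3 and C2-S9 are about equally far along at the transition state.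

Do C2-S9 and N8-C3 change together along the path, or one after the other? Along the path C2-S9 and N8-C3 change together.

At which place in the stretch does each of them stand halfway? C2-S9 is half changed at 56% of the stretch of the path in which the bonds change, and N8-C3 is half changed at 56% of that stretch. Along the path the bonds change in one stage.

Now back to the same four atoms, C2, S9, N8 and C3, beyond the transition state. 98% into the stretch of the path in which the bonds change, the electronic energy at B3LYP-D3(BJ)/def2-SVP in the gas phase stands at 21.3 kcal/mol below the complex of the two partners; C2-S9 is 1.98 Å long (bond order 0.88), N8-C3 is 1.54 Å long (0.93). At 98% of that stretch the path is not yet at its end: the energy there lies 6.2 kcal/mol above the minimum at the product end of the path. The step comes with a reaction energy in electronic energy between the minima at the two ends of the path at B3LYP-D3(BJ)/def2-SVP in the gas phase that comes to -27.5 kcal/mol. With the geometries unchanged, a better level, ωB97M-V/def2-TZVP, gives this step a reaction energy of -36.0 kcal/mol.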